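`O=[C:1]=[CH:7]F.CC(C)(C)C[CH:3]=[O:4]>>CC(C)(C)C[C@H:3]1[C@H:7](F)[C:1](=O)[O:4]1`

`O=[C:1]=[CH:7]Cl.CC(C)(C)C[CH:3]=[O:4]>>CC(C)(C)C[C@H:3]1[C@H:7](Cl)[C:1](=O)[O:4]1`

Each of the two reactions drawn here, read from left to right, is a [2+2] cycloaddition of a ketene with a carbonyl compound to a beta-lactone.

Common to both reactions is the aldehyde: its carbonyl carbon C3 bears a hydrogen and a methylene group, the methylene group bears a tert-butyl group, and O4 is the carbonyl oxygen. Common as well is the skeleton of the ketene, in which the central carbon C1 is doubly bonded to an oxygen atom and to C7, and C7 bears one hydrogen. In the fluoro member and in the chloro member alike, two bonds form: C7-C3 joins the terminal ketene carbon to the aldehyde carbon, and C1-O4 joins the central ketene carbon to the aldehyde oxygen. C7-C1 drops to a single bond, and C3-O4 drops to a single bond. The one group that is changed stands on C7: a fluorine atom in the fluoro member, a chlorine atom in the chloro member. C7 is itself an atom that gains a bond, so the changed group sits directly on a reacting atom. Each product is a beta-lactone, a four-membered ring of three carbons and one oxygen. In it, C1 keeps its exocyclic oxygen as a carbonyl group, C7 bears the halogen and a hydrogen, and C3 bears a hydrogen and the methylene group with its tert-butyl group.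

Two barriers that lie 1.0 kcal/mol or less apart count as too close to call; all barriers here are electronic energies in the gas phase; one set of geometries, from B3LYP-D3(BJ)/def2-SVP, serves both levels; for either member a barrier is the height above the separated molecules.

At M06-2X/def2-TZVP, the fluoro member has a barrier of 11.5 kcal/mol and the chloro member one of 16.5 kcal/mol: the two lie 5.0 kcal/mol apart, and the fluoro member has the lower barrier.

At ωB97M-V/def2-TZVP the calculation gives 10.5 kcal/mol for the fluoro member and 15.7 kcal/mol for the chloro member; the fluoro member's is the lower by 5.2 kcal/mol.

The change from M06-2X/def2-TZVP to ωB97M-V/def2-TZVP moves the fluoro member's barrier by -1.0 kcal/mol and the chloro member's by -0.8 kcal/mol; the gap, the chloro member's barrier less the fluoro member's, goes from +5.0 kcal/mol to +5.2 kcal/mol: a move of 0.2 kcal/mol.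

With 461 pairs of 357 reactions of this class counted, a barrier's move has a median size of 1.0 kcal/mol, a gap's move one of 0.2 kcal/mol, and eight of ten gaps move by no more than 0.6 kcal/mol; 335 of the pairs have a gap that is called at M06-2X/def2-TZVP: at ωB97M-V/def2-TZVP the order is kept in 322 of these, turned round in none and too close to call in 13; the count takes in this pair too.

Turning to a further pair of the class, the gap at M06-2X/def2-TZVP stands for the gap at ωB97M-V/def2-TZVP, give or take 0.6 kcal/mol in eight cases of ten; against a gap's 0.2 kcal/mol, a barrier's own median move is 1.0 kcal/mol: twice as much or more; the 0.6 kcal/mol comes from the spread of the gaps' moves and says nothing of the error of either level.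

This pair's gap moves by 0.2 kcal/mol, within the allowance of 0.6 kcal/mol; the pair's order holds: the fluoro member has the lower barrier at M06-2X/def2-TZVP and at ωB97M-V/def2-TZVP.

How often such an estimate holds was counted on some computed cases of the class; for further cases it may hold less often.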